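In `CC(=O)[CH:3]=[N+:9]=[N-:2]` an acetyl group and one hydrogen sit on C3, the carbon at the end of the chain C3, N9, N2. N9 carries the formal positive charge and N2 the formal negative one. In `c1coc([C:8]#[N:1])n1` the nitrile carbon C8 is bonded to a ring carbon that stands between the oxygen and the nitrogen of a five-membered ring, and N1 stands at the other end of the triple bond. The two partners give `CC(=O)[C@@H:3]1[N:9]=[N:2][N:1]=[C:8]1c1ncco1`.

As drawn, from left to right, this step is a 1,3-dipolar cycloaddition of a diazo compound to a nitrile.

Which bonds change? C3-C8 and N2-N1 are the two new bonds, and C3, N9, N2, N1 and C8 close a ring of five atoms. C3-N9 drops to a single bond. C8-N1, a triple bond on the left, is a double bond on the right.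

How high is the barrier on the way there? From which point does the count start? Does the number move with the method, or with the medium around the molecules?

For all that follows, barriers are counted from the separated molecules; unless something else is named they are given in electronic energy, in the gas phase, at ωB97M-V/def2-TZVP//B3LYP-D3(BJ)/def2-SVP. For this step the calculation finds a barrier in electronic energy above the separated molecules at ωB97M-V/def2-TZVP//B3LYP-D3(BJ)/def2-SVP in the gas phase that comes to 20.5 kcal/mol.

The two partners also form a complex, and the count can start there. That second zero yields a barrier in electronic energy above the complex of the two partners at ωB97M-V/def2-TZVP//B3LYP-D3(BJ)/def2-SVP in the gas phase that comes to 27.1 kcal/mol.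

How far apart do the two zeros lie? Counted from the complex of the two partners the barrier in electronic energy at B3LYP-D3(BJ)/def2-SVP in the gas phase is 8.9 kcal/mol higher than counted from the separated molecules. Keep basis-set superposition in mind: with a double-zeta basis, partners that sit close use each other's basis functions, so the complex and the saddle point both come out a few kcal/mol too low relative to the separated molecules.

Does the number move with the method? Keep the optimised geometries and change the energy evaluation alone. On the geometries optimised at B3LYP-D3(BJ)/def2-SVP, the saddle point's and those of the minima on both sides, the barrier in electronic energy above the separated molecules in the gas phase comes to 17.6 kcal/mol at B3LYP-D3(BJ)/def2-SVP, 21.2 kcal/mol at B3LYP-D3(BJ)/def2-TZVP, 15.9 kcal/mol at PBE0-D3(BJ)/def2-SVP, 20.7 kcal/mol at ωB97X-D/6-311+G(d,p) and 20.5 kcal/mol at ωB97M-V/def2-TZVP.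

What does each change do, set against the level of the geometries themselves? To begin with, in electronic energy in the gas phase, the change from B3LYP-D3(BJ)/def2-SVP to B3LYP-D3(BJ)/def2-TZVP//B3LYP-D3(BJ)/def2-SVP raises the barrier, counted from the separated molecules, by 3.6 kcal/mol. Next, in electronic energy in the gas phase, the change from B3LYP-D3(BJ)/def2-SVP to PBE0-D3(BJ)/def2-SVP//B3LYP-D3(BJ)/def2-SVP lowers the barrier, counted from the separated molecules, by 1.7 kcal/mol. The third comparison is with a range of its own: in electronic energy in the gas phase, the change from B3LYP-D3(BJ)/def2-SVP to ωB97X-D/6-311+G(d,p)//B3LYP-D3(BJ)/def2-SVP raises the barrier, counted from the separated molecules, by 3.1 kcal/mol.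

What remains is the medium, and four continuum descriptions were applied to the saddle point and the partners. Going from the gas phase to a conductor-like polarizable continuum model of acetonitrile at B3LYP-D3(BJ)/def2-SVP, in electronic energy, moves the barrier, counted from the separated molecules, by 1.0 kcal/mol, which counts as about the same, and going from the gas phase to the SMD (solvation model based on density) continuum model of acetonitrile at B3LYP-D3(BJ)/def2-SVP, in electronic energy, moves the barrier, counted from the separated molecules, by 0.2 kcal/mol, which counts as about the same. In the same way, going from the gas phase to a conductor-like polarizable continuum model of toluene at B3LYP-D3(BJ)/def2-SVP, in electronic energy, moves the barrier, counted from the separated molecules, by 0.5 kcal/mol, which counts as about the same, and going from the gas phase to the SMD (solvation model based on density) continuum model of toluene at B3LYP-D3(BJ)/def2-SVP, in electronic energy, moves the barrier, counted from the separated molecules, by 0.2 kcal/mol, which counts as about the same.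

Where does the step lead? It ends in the ring drawn on the right.

The path has a 0.2 kcal/mol reaction energy in electronic energy between the minima at the two ends of the path at B3LYP-D3(BJ)/def2-SVP in the gas phase.

The path has a -5.6 kcal/mol reaction energy in electronic energy between the minima at the two ends of the path at ωB97M-V/def2-TZVP//B3LYP-D3(BJ)/def2-SVP in the gas phase.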